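I start with the drawing: `CC1(C2CCC2)C[C:5](=[O+:8][O-:7])C1>>CC1(C2CCC2)C[C:5]2(C1)[O:8][O:7]2`. The reactant carries a four-membered ring, and one ring carbon holds a methyl group and a cyclobutyl group. C5 is another member of that ring, with a methylene group on each side. C5 also bears the oxygen chain. O8 is double-bonded to C5 and has a formal plus charge, and O7 hangs on O8 with a formal minus charge.

The step drawn here, read from left to right, is a closure of a carbonyl oxide to a dioxirane. I list the changes. C5-O7 forms. C5-O8 drops to a single bond. The oxygen-oxygen bond stays in place, and C5, O7 and O8 end up in a ring.

Now I have my questions. How far has the new bond come at the saddle point? What happens to the charge on the two atoms that are joining? How high is the climb, and where does the step end?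

I take the geometry. The optimised structure puts C5-O7 at 2.00 Å at the transition state, and the path ends with C5-O7 at 1.39 Å at the product end of the path. Next I pin down my terms: the bond orders are of Wiberg's kind, in the IAO basis and the charges are IAO charges, at B3LYP-D3(BJ)/def2-SVP. The saddle point shows a bond order of 0.35 for C5-O7 at the transition state and a bond order of 1.38 for C5-O8. C5-O7 stands at 11% of its change in bond order. The transition state is early.

I turn to the charges. The calculation has 0.31 e on C5 at the reactant end of the path and 0.44 e on C5 at the transition state. For the other end of the new bond, it has -0.47 e on O7 at the reactant end of the path and -0.43 e on O7 at the transition state.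

Now the energy. The setting, unless another is named: electronic energy, PBE0-D3(BJ)/def2-TZVP//B3LYP-D3(BJ)/def2-SVP, the gas phase, with a barrier measured from the reactant at its lowest located minimum. I find a barrier of 20.5 kcal/mol above the reactant at its lowest located minimum, in electronic energy at PBE0-D3(BJ)/def2-TZVP//B3LYP-D3(BJ)/def2-SVP in the gas phase. Does a continuum medium move that barrier? Going from the gas phase to the SMD (solvation model based on density) continuum model of acetonitrile at B3LYP-D3(BJ)/def2-SVP, in electronic energy, moves the barrier, counted from the reactant at its lowest located minimum, by 0.3 kcal/mol: the two values count as about the same. I check the shape of the path, and the path runs in one stage. The step ends with a -23.5 kcal/mol reaction energy between the reactant and the product, each at its lowest located minimum, in electronic energy at PBE0-D3(BJ)/def2-TZVP//B3LYP-D3(BJ)/def2-SVP in the gas phase.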